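What happens to the bonds in the step `C[O:7][C@@:1](C)(O)/[N:9]=[CH:4]\O>>C[O:7][C@@H:4](O)/[N:9]=[C:1](\C)O`, and how high is its barrier? Sorted by what happens to the bonds, this step stands with steps that start from one molecule, from a public data set, recomputed at one level, in which likewise a carbon-oxygen bond forms, a carbon-oxygen bond breaks, a carbon-nitrogen single bond becomes a double bond and a carbon-nitrogen double bond becomes a single bond. Of a structure only the changing bonds, and which of them have an atom in common, decide on membership; 9 non-hydrogen atoms is the largest member's size.

As drawn, C1 carries four different groups: a methoxy group through O7, a methyl group, a hydroxyl group and N9. Next to it, N9 has two carbon neighbours, C1 by a single bond and C4 by a double bond. C4 ends the chain with one hydrogen and a hydroxyl group. The reactant is an open chain in which C1 is the one stereocentre. The methoxy group changes carbon: C4-O7 forms and C1-O7 breaks. In the same step C4-N9 drops to a single bond and C1-N9 rises to a double bond. At the saddle point the reacting atoms C1, N9, C4 and O7 form a ring of four atoms. In the product, C4 is the stereocentre and bears hydrogen, a hydroxyl group and the methoxy group, while C1 bears the methyl group and a hydroxyl group beside its new double bond to N9.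

In this class one molecule passes through the saddle point; level, geometries and harmonic frequencies: B3LYP-D3(BJ)/def2-SVP, gas phase; both barriers count from the minimum at the reactant end of the path. The zero-point energy is the vibrational energy left at absolute zero; the saddle point's share less the starting point's is added to the electronic barrier. A correction of -1.6 kcal/mol leads from this step's barrier of 46.6 kcal/mol in electronic energy to 45.0 kcal/mol with zero-point energy. -2.2 kcal/mol is the median correction over 66 of the class's steps, and -2.8 kcal/mol to -1.3 kcal/mol holds four in five of them; the step told here lies inside that range. With 2.2 kcal/mol taken off, the electronic barrier met the barrier with zero-point energy within 0.9 kcal/mol in at least four of five counted steps; the same serves for a further step of the class. Here: 46.6 kcal/mol less 2.2 kcal/mol leaves 44.4 kcal/mol, against 45.0 kcal/mol computed: 0.6 kcal/mol apart, inside the margin.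

How often such an estimate holds was counted on some computed cases of the class; for further cases it may hold less often.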